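Start with what is drawn. The reactant `C[NH:3][C:5](C)(C)[NH:6][CH2:4]N` has a carbon, C5, that carries two methyl groups and two nitrogens, N3 and N6. N3 bears a methyl group and a hydrogen. N6 bears a hydrogen and is bonded to the methylene carbon C4, and C4 in turn holds a primary amino group. The products are `C[C:5](C)=[NH:6]` and `C[NH:3][CH2:4]N`. Setting the two sides next to each other shows what has to change. C4-N3 forms. C4-N6 breaks. C5-N3 breaks. C5-N6 rises to a double bond. The four reacting atoms N3, C5, N6 and C4 make up a ring of four atoms at the transition state, so the methylene carbon is handed from one nitrogen of C5 to the other while C5 and N6 are split off as a pair.

What would one expect from the structures alone? The forecaster reasoned that a ring of four atoms cannot line up its orbitals well, so it expected a high barrier. It thought that the lone pairs on the nitrogens would soften that barrier somewhat. The forecaster judged the loss of N3 from C5 to be the easier part of the change, because the two methyl groups on C5 should stabilise the imine that results. It thought that N3 would be only a middling nucleophile toward C4. The forecaster therefore expected a clearly stretched bond between C5 and N3 at the transition state, and it expected the new bond from C4 to N3 to be still long there. It concluded that C5-N3 would be the further along of these two bonds.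

Now the geometry of the saddle point. The calculation gives C4-N3 at 2.35 Å and C4-N6 at 2.54 Å and C5-N3 at 1.55 Å at the transition state. On the new bond to the methylene carbon: the forecast of 2.05 Å for C4-N3 came out 0.30 Å too short. On the bond from the carbon with the two methyl groups: the forecast of 2.15 Å for C5-N3 came out 0.60 Å too long.

Distances are one yardstick and bond orders are another, and for the latter a convention is needed: the charges are IAO charges and the bond orders are of Wiberg's kind, in the IAO basis, at B3LYP-D3(BJ)/def2-SVP on the data set's geometries. On the two bonds that break, the calculation finds that the bond order of C5-N3 at the transition state, 0.85, is larger than that of C4-N6, 0.30. On how far each of the three has come: C4-N3 stands at 26% of its change in bond order at the transition state, C4-N6 stands at 70% of its change in bond order, and C5-N3 stands at 13% of its change in bond order. Between the two breaking bonds, C4-N6 is further along than C5-N3 at the transition state. At the methylene carbon itself, at the transition state, C4-N3 is less advanced than C4-N6. On the pair that the forecast compared: the blind forecast that C5-N3 would be further along than C4-N3 at the transition state has the numbers leaning against it: they put C4-N3 ahead, though not by enough on every measure for a firm call. What does C4 look like with both of its ring nitrogens at such distances? The calculation puts a charge of -0.05 e on C4 at the transition state and a charge of -0.74 e on N6. As for the position of the whole picture, the saddle point is early.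

How high does this stand? A word on conventions comes before any energy: what follows is electronic energy at B3LYP-D3/TZVP in the gas phase wherever nothing else is named, with each barrier counted from the reactant as the data set optimised it on its own. The saddle point and the energies, at B3LYP-D3/TZVP, come from the RGD1 data set, which assigned the saddle point to this reaction with a trained classifier and reports no path followed from it at a DFT level; ours, on the data set's geometries, are the bond orders and charges, at B3LYP-D3(BJ)/def2-SVP. The calculation gives a 72.0 kcal/mol barrier in electronic energy at B3LYP-D3/TZVP in the gas phase (above the reactant as the data set optimised it on its own). On that height: the blind forecast of 40.0 kcal/mol for the barrier in electronic energy at B3LYP-D3/TZVP in the gas phase (above the reactant as the data set optimised it on its own) came out 32.0 kcal/mol too low. For the two sides set against each other, the calculation gives a reaction energy in electronic energy at B3LYP-D3/TZVP in the gas phase (between the molecules of the two sides, each as the data set optimised it on its own) that comes to 10.4 kcal/mol. For the way back, the calculation gives a 61.7 kcal/mol reverse barrier in electronic energy at B3LYP-D3/TZVP in the gas phase (above the separate products, each as the data set optimised it on its own).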